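A first look at this step goes to the charges on its two sides: `[CH2:1]([Br:3])CCC[N:7](C1CC1)[C@H]1CN(c2c(c3c(C4CC4)cc(c(n3cc2F)=O)C(O)=O)C)CCC1>>c1(c(N2C[C@@H](CCC2)[N+:7]2(C3CC3)[CH2:1]CCC2)c(c2c(C3CC3)cc(c(n2c1)=O)C(=O)O)C)F.[Br-:3]`. As drawn, the step is a displacement of bromide by an amine of the same chain, which closes a ring. In the reactant, N7 carries a cyclopropyl group, a carbon of a six-membered ring, and a chain of four carbons whose terminal carbon C1 bears Br3. In the product, N7 has four bonds to carbon and a formal positive charge, and bromide stands apart as an anion. The N7-C1 bond forms and the C1-Br3 bond breaks, while the core of the molecule with its acid group is drawn the same on both sides.

The forecaster reasoned that a neutral molecule would become a cation paired with a bromide anion. It expected nothing in the gas phase to stabilise this separation of charge. The forecaster concluded that the transition state should be fairly late and strongly polarised. Bromide should be held there only by electrostatic attraction to the developing ammonium centre. The forecaster reasoned that the tether would help, because the nucleophile would be held near its target and only a few chain rotors should freeze. The forecaster judged that a five-membered closure would allow a reasonably close approach. N7 was thought to be a fairly good nucleophile, though the cyclopropyl group should draw slightly on its lone pair. The distant acid core was thought to play almost no direct role. The forecaster expected the tether to offset only part of the cost of alkylating an amine in the gas phase. It expected a stretched C1-Br3 bond and a fairly short N7-C1 bond at the transition state.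

OrbMol v2 (a neural network potential) produced both geometries and energies. Barriers count from the minimum on the reactant side, in gas-phase free energy (Grimme's treatment of low modes, 298 K, 1 atm). The ring closure comes out with a 29.6 kcal/mol barrier. The blind forecast of 23.0 kcal/mol for the barrier lay 6.6 kcal/mol too low. Next to the barrier stands a reaction energy of 9.4 kcal/mol between the minima at either end, the products staying together as an ion pair. A single starting conformer underlies the barrier.

The geometry comes next. The Wiberg bond orders were taken from GFN2-xTB. The saddle point carries an N7-C1 bond order of 0.36 in the transition state, beside a C1-Br3 bond order of 0.52. For the carbon-bromine bond, the reactant has C1-Br3 measuring 1.95 Å at the path's start. The saddle point shows C1-Br3 measuring 2.52 Å at the transition state. The guess of 2.55 Å for C1-Br3 turned out 0.03 Å too long. For the new carbon-nitrogen bond, the product has an N7-C1 separation of 1.52 Å at the product end. The saddle point has N7-C1 at 1.97 Å at the saddle. The guess of 2.08 Å for N7-C1 was 0.11 Å too long. The potential stands in for ωB97M-V with def2-TZVPD. The uphill reaction energy belongs to the gas phase. A polar solvent stabilises the ammonium and bromide ions, and there such a ring closure runs downhill.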